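Start with what the drawing shows, one side and then the other: `O=[C:8]1[O:1][C@H:4]2[CH:6]=[CH:10][C@:9]1(C(F)(F)F)[CH:5]=[C:2]2c1ncco1>>O=[C:8]=[O:1].FC(F)(F)[c:9]1[cH:10][cH:6][cH:4][c:2](-c2ncco2)[cH:5]1`. The step drawn here, read from left to right, is a retro-Diels-Alder loss of carbon dioxide from the bicyclic adduct of a 2-pyrone and an alkyne.

On the left stands one molecule, a bicyclic lactone. Its six-membered carbon ring holds two drawn double bonds, and a bridge of two atoms, a carbonyl carbon and a ring oxygen, links two opposite ring carbons. The bridgehead C9 carries the trifluoromethyl group and the carbonyl carbon C8. The other bridgehead, C4, carries one hydrogen and the lactone oxygen O1. Next to C4 sits C2, which bears an oxazole ring, attached through the oxazole carbon that lies between its nitrogen and its oxygen.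

On the right stand two molecules: carbon dioxide, built from C8, O1 and the carbonyl oxygen, and a benzene ring with the trifluoromethyl group and the oxazole ring meta to each other. Two bonds break: C9-C8 and C4-O1, the two links between the bridge and the carbon ring. No bond joins two atoms that were unbonded on the left. O1-C8 rises to a double bond. In the carbon ring, C9-C10, C9-C5, C6-C4 and C4-C2 are drawn single on the left and gain double-bond character on the right. C10-C6 and C5-C2 are drawn double on the left and stand as benzene ring bonds on the right. C4 and C9 each have four neighbours on the left and three on the right.

Both reaction energies are differences between the separate, relaxed molecules of the two sides, product side less reactant side; a single level serves throughout, B3LYP-D3(BJ)/def2-SVP in the gas phase, for geometries and harmonic frequencies too; in this class one molecule becomes two. The correction of this step is -1.8 kcal/mol: its reaction energy is -48.7 kcal/mol in electronic energy and -50.5 kcal/mol with zero-point energy. The correction is a change in zero-point energy, the energy that every vibration keeps even at absolute zero: two molecules made from one have fewer vibrations together than the one had. Over 8,144 computed steps of every class in which one molecule becomes two (up to 24 non-hydrogen atoms), the median correction is -3.8 kcal/mol, four in five from -5.0 kcal/mol to -2.4 kcal/mol; for any such step of a class not counted here: take 3.8 kcal/mol off its electronic reaction energy; margin 1.4 kcal/mol. Within the class, over 367 counted steps, the correction has its median at -2.1 kcal/mol; -2.4 kcal/mol to -1.6 kcal/mol holds four of five; this step lies inside that range. On a further step of the class the estimate of the reaction energy with zero-point energy is its electronic reaction energy less 2.1 kcal/mol, give or take 0.5 kcal/mol, that range's farthest reach from its median; neither margin says how accurate a reaction energy is at this level: each measures the spread of the correction. On this step the coarser rule gives -52.5 kcal/mol against -50.5 kcal/mol computed: 2.0 kcal/mol apart, outside the coarser rule's margin of 1.4 kcal/mol. With the class's median instead, -48.7 kcal/mol less 2.1 kcal/mol makes -50.8 kcal/mol, 0.3 kcal/mol away from the computed -50.5 kcal/mol, inside the class's margin of 0.5 kcal/mol; of the two the class's rule lands nearer.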